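Start at the reactant end of the path, with the two molecules as a synthetic chemist draws them on the page: `C[N-:3][N+:8]#[C:1]C(F)(F)F.C1CC[C:4](=[O:5])C1>>C[N:3]1[N:8]=[C:1](C(F)(F)F)[O:5][C:4]12CCCC2`.

The left-hand molecule is `C[N-:3][N+:8]#[C:1]C(F)(F)F`. Read it from the methyl group: that group is bonded to N3, which carries a formal negative charge; N3 is bonded to N8, which carries a formal positive charge; N8 is joined by a triple bond to C1; and C1 bears the trifluoromethyl group. The other molecule is `C1CC[C:4](=[O:5])C1`, a ring of five carbons with one carbonyl group. C4 is the carbonyl carbon and O5 is its oxygen.

As drawn, from left to right, this step is a 1,3-dipolar cycloaddition of a nitrile imine to a carbonyl group.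

The right-hand side of the drawing says what has to happen. Two bonds form, C1-O5 and N3-C4. The new ring runs through N3, N8, C1, O5 and C4, and C4 stays in the carbon ring as well, so the two rings share that one atom. O5-C4 drops to a single bond. C1-N8 is drawn triple on the left and double on the right. Both formal charges are gone from the drawing. The trifluoromethyl group stays on C1 and the methyl group stays on N3.

Three questions are open for anyone planning this step: where the transition state lies, how far the bond changes have come there, and how high the barrier is. To read the answers, note that unless something else is named, an energy here is an electronic energy at B3LYP-D3(BJ)/def2-SVP in the gas phase, and a barrier is counted from the complex of the two partners. Bond orders are Wiberg bond orders in the IAO basis and charges are IAO charges.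

Where does the transition state lie? The transition state comes at 33% of the stretch of the path in which the bonds change. The two bonds to look at are C1-O5 and N3-C4: at 33% of the stretch of the path in which the bonds change the electronic energy at B3LYP-D3(BJ)/def2-SVP in the gas phase is 12.3 kcal/mol above the complex of the two partners, with C1-O5 at 1.90 Å (bond order 0.36), N3-C4 at 2.40 Å (0.18).

How far have the bond changes come at that saddle point? Judged by how far the bond changes have come at the transition state, 26% on average (under 40% early, over 60% late), the transition state is early; the per cent of the stretch says where it lies on the way, which is another measure.

How high is the barrier? The calculation gives a barrier in electronic energy above the complex of the two partners at B3LYP-D3(BJ)/def2-SVP in the gas phase that comes to 12.3 kcal/mol. Right beside it stands a barrier in electronic energy above the complex of the two partners at ωB97M-V/def2-TZVP//B3LYP-D3(BJ)/def2-SVP in the gas phase that comes to 13.4 kcal/mol. The path runs in one stage.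

Past the transition state, look again at C1, O5, N3 and C4: at 76% of the stretch of the path in which the bonds change the electronic energy at B3LYP-D3(BJ)/def2-SVP in the gas phase is 8.6 kcal/mol below the complex of the two partners, with C1-O5 at 1.43 Å (bond order 0.90), N3-C4 at 1.91 Å (0.65).

The point at 76% of that stretch is not the path's end: its energy stands 33.8 kcal/mol above the minimum at the product end of the path. For the step as drawn, the calculation finds a reaction energy in electronic energy between the minima at the two ends of the path at B3LYP-D3(BJ)/def2-SVP in the gas phase that comes to -42.4 kcal/mol.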